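What can be read off the drawing, with no number at hand? The first partner, `[H]/N=[C:2]1\CC[NH:3]1`, is a ring of four atoms. C2 in it carries an exocyclic imine nitrogen by a double bond and is joined within the ring to N3, which bears one hydrogen, and to a methylene carbon. N3 has a second methylene carbon on its other side. The second partner, `[CH2:7]=[CH2:5]`, is ethylene, two methylene ends and no substituent at all. The product `N=[C:2]1CC[NH:3][CH2:5][CH2:7]1` is a ring of six atoms in which C5 and C7 stand between N3 and C2. So the drawing fixes the changes: C7-C2 forms, C5-N3 forms, N3-C2 breaks, and C5-C7 drops to a single bond. The reacting atoms form a ring of four atoms at the saddle point.

What would one make of this without a computer? The forecaster reasoned that a four-centre exchange of this kind is poorly matched in its orbitals, so that the barrier should be very high. It thought that the small ring and the polar amidine would take something off that cost. The forecaster judged ethylene a reluctant donor whose best contact would be with C2, so C7-C2 was expected to develop before C5-N3. The closure of C5 onto N3 was expected only afterwards, as a second stage of the path. The forecaster assumed that breaking and making would be balanced at the saddle point, and it therefore pictured a central transition state.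

Before any of this can be tested, two conventions have to be known. For the energies, barriers are counted from the complex of the two partners; unless something else is named they are given in electronic energy, in the gas phase, at B3LYP-D3(BJ)/def2-SVP. For the bonds, by bond order is meant the Wiberg bond order in the IAO basis, by charge the IAO charge.

Where do the four atoms stand at the start of the stretch, and which end of ethylene is closer to its partner atom? In the calculation, at 3% of the stretch of the path in which the bonds change the electronic energy at B3LYP-D3(BJ)/def2-SVP in the gas phase is 24.2 kcal/mol above the complex of the two partners, with C7-C2 at 2.84 Å (bond order 0.00), C5-N3 at 2.14 Å (0.11), N3-C2 at 1.40 Å (1.08).

The next thing to know is where the top of the path lies and what the three bonds look like there. The optimised path shows that at 34% of that stretch the energy is 58.9 kcal/mol, with C7-C2 at 2.51 Å (bond order 0.18), C5-N3 at 1.63 Å (0.72), N3-C2 at 1.52 Å (0.85). On the location of the saddle point, the blind forecast that the transition state would be central does not hold: judged by how far the bond changes have come, the transition state is early.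

Which of the two new bonds moves first? A sceptic wants a marker for each bond. For the bond to nitrogen, C5-N3 is half changed at 26% of the stretch of the path in which the bonds change. For the bond to carbon, C7-C2 is half changed at 57% of that stretch. Concerning the sequence, the blind forecast that C7-C2 would change before C5-N3 along the path does not hold: along the path C7-C2 lags behind C5-N3. And what of the ring bond that has to open? Set against the new bond at nitrogen, along the path N3-C2 lags behind C5-N3.

Does the lag between the bonds split the path into separate parts? The blind forecast that the path would run in two stages does not hold: the path runs in one stage.

How high is the climb, finally, and does the answer depend on the method? The geometry's own level yields a barrier in electronic energy above the complex of the two partners at B3LYP-D3(BJ)/def2-SVP in the gas phase that comes to 58.9 kcal/mol. A second check on the same geometries returns a barrier in electronic energy above the complex of the two partners at ωB97M-V/def2-TZVP//B3LYP-D3(BJ)/def2-SVP in the gas phase that comes to 59.2 kcal/mol. As to the height, the blind forecast of 50.0 kcal/mol for the barrier in electronic energy above the complex of the two partners at B3LYP-D3(BJ)/def2-SVP in the gas phase came out 8.9 kcal/mol too low.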